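Let us take this rearrangement slowly, starting from the drawing. The reactant is `C=C(C)[CH:8](O)[C-:5]=[NH2+:3]`. Look at C8. It carries a hydroxyl group, the hydrogen H8, and an isopropenyl group, that is, a carbon bearing a methyl group and a terminal methylene end. Its remaining neighbour is C5. As drawn, C5 bears a formal negative charge and is doubly bonded to N3, and N3 carries two hydrogens and a formal positive charge. Note that C5 has no hydrogen of its own.

Now look at the product, `C=C(C)/[C:8](O)=[CH:5]/[NH2:3]`. The former H8 sits on C5, the formal charges are gone, and N3 is drawn as a plain amino group. What has to happen? C8-H8 breaks. C5-H8 forms. As drawn, N3-C5 drops to a single bond and C8-C5 rises to a double bond. The hydrogen moves from one carbon to the carbon next door, so the reacting atoms H8, C8 and C5 close a ring of three atoms at the transition state.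

That leaves you with questions which the drawing cannot settle. Where on the path does the transition state lie? How long are the two bonds to H8 there? How high is the climb? Does the path pause anywhere between the two ends?

Two conventions come in here, and then we walk. On the energies, barriers are counted from the minimum at the reactant end of the path; unless something else is named they are given in electronic energy, in the gas phase, at B3LYP-D3(BJ)/def2-SVP. On the bonds, the bond orders are of Wiberg's kind, in the IAO basis.

Take the pause question at once: the path runs in one stage.

Start near the reactant end and keep your eye on H8 and its distances to the two carbons. The calculation gives that at 4% of the stretch of the path in which the bonds change the electronic energy at B3LYP-D3(BJ)/def2-SVP in the gas phase is 6.6 kcal/mol above the minimum at the reactant end of the path, with C5-H8 at 1.86 Å (bond order 0.05), C8-H8 at 1.13 Å (0.84).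

What do you watch next? The same two distances and the same two bond orders, now at the top of the profile. Where is that top? In the calculation the transition state lies at 54% of the stretch of the path in which the bonds change. There you find that at 54% of the stretch of the path in which the bonds change the electronic energy at B3LYP-D3(BJ)/def2-SVP in the gas phase is 21.2 kcal/mol above the minimum at the reactant end of the path, with C5-H8 at 1.34 Å (bond order 0.44), C8-H8 at 1.35 Å (0.42).

How does that place rate along the path? Judged by how far the bond changes have come, the transition state is central.

You may also ask where each bond to H8 reaches its midpoint of change. For the breaking bond the calculation gives that C8-H8 is half changed at 52% of the stretch of the path in which the bonds change. For the forming bond it gives that C5-H8 is half changed at 57% of that stretch.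

Now for the height of the climb. From the path itself the calculation gives a 21.2 kcal/mol barrier in electronic energy above the minimum at the reactant end of the path at B3LYP-D3(BJ)/def2-SVP in the gas phase. Set beside it, on the same geometries, the calculation gives a 23.0 kcal/mol barrier in electronic energy above the minimum at the reactant end of the path at ωB97M-V/def2-TZVP//B3LYP-D3(BJ)/def2-SVP in the gas phase.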